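The question is how high the barrier of the step `Cl[C:1]#[N+:2][N-:4]c1ccccc1.CN(C)[CH:6]=[CH2:9]>>CN(C)[C@@H:6]1[N:4](c2ccccc2)[N:2]=[C:1](Cl)[CH2:9]1` lies and what its transition state looks like.

The forecaster reasoned from the two structures that the dimethylamino group should push electron density onto the terminal carbon C9 and that C9 should reach for C1. The step drawn here, read from left to right, is a 1,3-dipolar cycloaddition of a nitrile imine to an alkene. Partner A is `Cl[C:1]#[N+:2][N-:4]c1ccccc1`, which bears C1, N2 and N4, and partner B is `[CH2:9]=[CH:6]N(C)C`, which bears C6 and C9. In partner A, N2 stands between C1 and N4. C1 carries the chlorine atom and N4 carries the phenyl group. In partner B, C6 carries the dimethylamino group and C9 is the methylene end of the double bond. Two bonds form, C1-C9 and N4-C6, and they close a five-membered ring made up of C1, N2, N4, C6 and C9.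

The forecaster argued that C1 should be the most electrophilic site of partner A, since the chlorine should withdraw electron density inductively. It reasoned that the carbon end of a nitrile imine should be the accepting end in any case. The forecaster thought that the phenyl ring should shield N4. It reasoned that N4 would be a poor partner for C6 until the bond at C1 had made C6 cationic. From this the forecaster inferred that C1-C9 should stand close to a normal forming distance for a carbon-carbon bond at the transition state, and that the N4-C6 contact should still be long. The forecaster judged that partner B should be a very strong donor and partner A a good acceptor, so that the orbital gap should be small and the interaction strong. It expected that the phenyl ring on N4 and the dimethylamino group on C6 would add some cost. The forecaster concluded that the strong interaction should count for more than that cost in the barrier above the separated molecules. It reasoned that forming two sigma bonds from a dipole should release so much energy that the saddle point would sit toward the reactants, which would make the transition state early.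

What follows is electronic energy at PBE0-D3(BJ)/def2-TZVP on geometries from B3LYP-D3(BJ)/def2-SVP in the gas phase, with each barrier counted from the separated molecules, wherever nothing else is named. The calculation gives a barrier of 2.7 kcal/mol in electronic energy above the complex of the two partners at PBE0-D3(BJ)/def2-TZVP//B3LYP-D3(BJ)/def2-SVP in the gas phase. Taken from the other starting point, the same saddle point has a barrier of -2.9 kcal/mol in electronic energy above the separated molecules at PBE0-D3(BJ)/def2-TZVP//B3LYP-D3(BJ)/def2-SVP in the gas phase. The blind forecast of 7.0 kcal/mol for the barrier in electronic energy above the separated molecules at PBE0-D3(BJ)/def2-TZVP//B3LYP-D3(BJ)/def2-SVP in the gas phase proved 9.9 kcal/mol too high. Counted from the separated molecules this barrier is negative: the two first bind to a complex 5.6 kcal/mol below them, and the saddle point still lies below where they started. Over the whole step the calculation arrives at a reaction energy of -71.8 kcal/mol in electronic energy between the separate, relaxed molecules of the two sides at PBE0-D3(BJ)/def2-TZVP//B3LYP-D3(BJ)/def2-SVP in the gas phase.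

What does it cost the partners to reach the saddle point? The electronic distortion energy of partner A at B3LYP-D3(BJ)/def2-SVP in the gas phase, 5.5 kcal/mol, is larger than that of partner B, 1.1 kcal/mol. Beside these two costs stands an electronic interaction energy of -12.3 kcal/mol between the two distorted partners at the transition state at B3LYP-D3(BJ)/def2-SVP in the gas phase.

The frontier orbitals come next. Partner A has the HOMO of partner A at -6.1 eV at B3LYP-D3(BJ)/def2-SVP and the LUMO of partner A at -2.4 eV at B3LYP-D3(BJ)/def2-SVP. Partner B has the HOMO of partner B at -5.3 eV at B3LYP-D3(BJ)/def2-SVP and the LUMO of partner B at 1.1 eV at B3LYP-D3(BJ)/def2-SVP. Across the two partners, the gap from the HOMO of partner A to the LUMO of partner B at B3LYP-D3(BJ)/def2-SVP, 7.2 eV, is larger than the gap from the HOMO of partner B to the LUMO of partner A at B3LYP-D3(BJ)/def2-SVP, 2.8 eV.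

The bond orders are of Wiberg's kind, in the IAO basis and the charges are IAO charges, at B3LYP-D3(BJ)/def2-SVP. Partner B has given up 0.13 e of charge at the transition state, and partner A has taken up 0.13 e of charge at the transition state.

The geometry is the next question, and the saddle point carries a single imaginary frequency of 166i cm-1. In the optimised structure the carbon-carbon contact shows C1-C9 measuring 2.49 Å at the transition state. The forecast of 2.15 Å for C1-C9 proved 0.34 Å too short. The carbon-nitrogen contact across the ring shows N4-C6 measuring 2.88 Å. The forecast of 2.65 Å for N4-C6 proved 0.23 Å too short. For comparison, the closed ring has C1-C9 measuring 1.50 Å at the product end of the path and N4-C6 measuring 1.50 Å.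

Now the motion across the saddle point. Of the stretching of the two forming bonds in the imaginary mode, C1-C9 makes up 78%.

The bond orders describe the same structure. The two forming bonds carry a bond order of 0.17 for C1-C9 at the transition state and a bond order of 0.06 for N4-C6. The bonds present from the start carry a bond order of 2.06 for C1-N2, a bond order of 1.63 for C9-C6 and a bond order of 1.37 for N2-N4. The pair of forming bonds has a synchronicity of 0.58 at the transition state. Along the path the bonds change in one stage, and along the path C1-C9 changes before N4-C6.

How far have the two new bonds come? C1-C9 has covered 16% of the way to its product bond order at the transition state, and N4-C6 has covered 6% of the way to its product bond order. On average the two forming bonds stand at 11% of their change in bond order. The blind forecast that the transition state would be early holds: the transition state is early.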